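First thought on seeing the structures is of the terminal triple bond of the substrate and the azide group of its partner: `[CH:6]#[C:2]COc1ccc(cc1OC)CON(C(c1ccc[nH]1)=O)C.[N-:8]=[N+:4]=[N:9]c1ccc(cc1)OC>>O(c1cc(CON(C)C(c2[nH]ccc2)=O)ccc1OC[c:2]1[cH:6][n:9](-c2ccc(OC)cc2)[n:4][n:8]1)C`. This is a cycloaddition of an azide to a terminal alkyne that gives the 1,4-triazole. The forecaster was shown the drawings, the bonds that change, the method and the questions, but no number.

Read off the drawing, C6 is the alkyne carbon that bears hydrogen, and C2 is the alkyne carbon joined to the methylene group that carries the ether oxygen. N9 is the azide nitrogen on the anisyl ring, N4 is the middle nitrogen and N8 is the terminal one. In the product C6 is bonded to N9 and C2 is bonded to N8, and the rest of the substrate is drawn unchanged.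

The forecaster judged the triple bond to be unactivated. It reasoned that the oxygen one carbon removed from the triple bond would add only a mild inductive pull and no conjugation. The forecaster thought the anisyl group would do little for the barrier. It reasoned that the barrier would be mainly the cost of bending the azide and the alkyne. The forecaster reasoned that dispersion contact between the two partners should bring the barrier down from the value for a small unactivated pair. The forecaster reasoned that the substituent on C2 would keep C2-N8 the longer of the new bonds. The forecaster expected C6 to bond more readily to N9 for want of a substituent on C6. It also expected a larger orbital coefficient on N9 to shorten C6-N9.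

The scale is gas-phase electronic energy, from the separated molecules. OrbMol v2 (a neural network potential) supplied both energies and geometries. The potential was built to copy ωB97M-V with def2-TZVPD. A small network taught on similar steps at the potential's target DFT level corrected both geometries and energies. In the calculation the reactants face an 18.8 kcal/mol barrier. The blind forecast of 18.0 kcal/mol for the barrier proved 0.8 kcal/mol too low. The step as a whole comes with an energy change of -73.8 kcal/mol between the separated, relaxed molecules of the two sides. A single initial conformer underlies the barrier.

Now the bonds themselves. GFN2-xTB yielded charges and Wiberg bond orders. The transition state carries a bond order of 0.29 for C6-N9 at the saddle point and a bond order of 0.29 for C2-N8. The old multiple bonds show a bond order of 2.55 for C6-C2, a bond order of 1.40 for N9-N4 and a bond order of 2.11 for N4-N8. The finished ring has C6-N9 measuring 1.35 Å at the product end and C2-N8 measuring 1.36 Å at the path's product end.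

Turning to the lengths of the new bonds at the transition state, the computed structure has a C6-N9 distance of 2.07 Å at the saddle. The guess of 2.08 Å for C6-N9 was 0.01 Å too long. The other new bond appears as C2-N8 measuring 2.15 Å in the transition structure. The forecast of 2.22 Å for C2-N8 proved 0.07 Å too long.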